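I start with the drawings. The ethyl member is `CC[n:2]1[cH:4][n:1]c[cH:5]1`, the methyl member `C[n:2]1[cH:4][n:1]c[cH:5]1`. Both are five-membered rings holding two nitrogens. N2 carries the alkyl group. C5 sits next to N2 in the ring and carries H5. C4 is the other ring neighbour of N2, and N1 lies beyond C4.

What has to happen? The whole step for the ethyl member reads `CC[n:2]1[cH:4][n:1]c[cH:5]1>>CC[NH+:2]1[CH:4]=[N:1]C=[C-:5]1`. C5-H5 breaks. N2-H5 forms. N2, C5 and H5 make a ring of three atoms at the saddle point. In the product N2 is drawn with a positive formal charge and C5 with a negative one.

Where is the change? One extra carbon in the alkyl group. That group is attached directly to N2, an atom that gains a bond. The added carbon itself stands one bond further out.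

Now the guess from the structures alone. The forecaster reasoned that neither alkyl group takes part in the bond changes. It thought that the ring itself would fix the height of the barrier. The forecaster argued that ethyl should steady the growing positive charge on N2 slightly better than methyl. It reasoned that a like effect in the reactant would cancel much of this. The two barriers were expected to be effectively equal, with only a tiny gap between them.

I need energies now, and the level is ωB97M-V/def2-TZVP//B3LYP-D3(BJ)/def2-SVP in the gas phase and the energies are given in electronic energy, unless something else is named; a barrier is counted from the minimum at the reactant end of the path. For the pair, the barrier of the ethyl member and that of the methyl member lie 0.8 kcal/mol apart, which counts as about the same.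

Next I look at each saddle point. Before I speak of bonds and charges: by bond order is meant the Wiberg bond order in the IAO basis, by charge the IAO charge, at B3LYP-D3(BJ)/def2-SVP. N2 bears the varied group. N2-H5 is my opening question, then C5-H5. The calculation gives 1.16 Å for N2-H5 and 1.42 Å for C5-H5 at the transition state of the ethyl member. It also gives 1.16 Å for N2-H5 and 1.43 Å for C5-H5 at the transition state of the methyl member. How evenly do the two bonds change? In the one case C5-H5 and N2-H5 are about equally far along at the transition state of the ethyl member. In the other C5-H5 and N2-H5 are about equally far along at the transition state of the methyl member. Along the path, the transition state is late in both members.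

Then the charges, starting at the nitrogen. At this level I find N2 with a charge of -0.11 e at the transition state of the ethyl member and N2 with a charge of -0.11 e at the transition state of the methyl member. Set side by side, the two members are about the same in the N2-H5 distance, the C5-H5 distance, the charge on H5, the charge on C5 and the charge on N2, all at the transition state.

Where does the step end? At this level the reaction energy in electronic energy between the minima at the two ends of the path at ωB97M-V/def2-TZVP//B3LYP-D3(BJ)/def2-SVP in the gas phase for the methyl member, 80.0 kcal/mol, and that for the ethyl member, 79.3 kcal/mol, are about the same.

Back to the guesses. On which barrier stands where: the blind forecast that the two barriers would come out about the same holds: the barrier at ωB97M-V/def2-TZVP for the methyl member, 91.2 kcal/mol, and that for the ethyl member, 90.4 kcal/mol, are about the same. On the size of the difference: the forecast of 0.3 kcal/mol for the gap between the two barriers came out 0.5 kcal/mol too small, which counts as a hit.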